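Bonds to make and break in `[H]/N=[C:6](/NCC)[C:5]#[N:8]>>CCN[C:6](=N)[N+:8]#[C-:5]`: C6-N8 forms and C6-C5 breaks. A class here gathers steps in which the same bonds change; in this step a carbon-nitrogen bond forms and a carbon-carbon bond breaks; its fellow members are steps that start from one molecule, from two public data sets, recomputed here. Membership goes by the changing bonds and by which of them share an atom, not by what else the molecule bears; the largest member has 10 non-hydrogen atoms.

The reactant is an open-chain molecule built around one carbon, C6. Three things sit on C6: a double bond to an imine nitrogen that carries one hydrogen, a single bond to an amine nitrogen that carries one hydrogen and an ethyl group, and a single bond to C5. C5 is the carbon of a cyano group, triply bonded to N8, with C6 as its other neighbour. N8 is the terminal atom of that group, with C5 as its sole neighbour. Every atom of the reactant is drawn without a formal charge. Both bonds that change meet at C6, which trades C5 for N8 as its third neighbour. In the product the new bond ties C6 to N8, and the group on C6 is now an isocyano group attached through nitrogen. N8 has C6 and C5 as neighbours and bears a formal positive charge; C5 is now the terminal atom, bonded to N8 alone, and bears a formal negative charge.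

Both barriers are electronic energies in the gas phase, counted from the minimum at the reactant end of the path, on geometries from B3LYP-D3(BJ)/def2-SVP. Between B3LYP-D3(BJ)/def2-SVP and ωB97M-V/def2-TZVP this step's barrier moves by -4.8 kcal/mol: from 52.2 kcal/mol to 47.4 kcal/mol. Its class, 297 steps computed alike, has a median of -1.9 kcal/mol for that change, with eight of ten from -5.2 kcal/mol to +5.7 kcal/mol: this step lies inside that span. The class's median move, -1.9 kcal/mol, is smaller than the allowance, so it is the allowance that counts; for a next step of this class computed alike, add the class's median to its barrier at B3LYP-D3(BJ)/def2-SVP and allow 7.6 kcal/mol either way for the barrier at ωB97M-V/def2-TZVP: in the class itself that held for eight of ten or more of the steps. If nothing is added, this step's barrier at B3LYP-D3(BJ)/def2-SVP is 4.8 kcal/mol off the one at ωB97M-V/def2-TZVP; the sum with the median, 50.3 kcal/mol, is 2.9 kcal/mol off, within the allowance. This step is itself among the 297 steps counted.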